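`N#CC[C:4](CC#N)=[C:9]=O.C[C:8]#[CH:5]>>C[C:8]1=[CH:5][C:4](CC#N)(CC#N)[C:9]1=O`

`O=[C:9]=[C:4](Br)Br.C[C:8]#[CH:5]>>C[C:8]1=[CH:5][C:4](Br)(Br)[C:9]1=O`

Read from left to right, both reactions drawn here are of one class: each is a [2+2] cycloaddition of a ketene with an alkyne to a cyclobutenone.

The single change between the two structures stands on C4 of the ketene: the cyanomethyl member carries two cyanomethyl groups there, each joined to C4 through its methylene carbon with the cyano group beyond it, and the bromo member carries two bromine atoms. The rest of the two drawings is common to the pair. In each ketene, C4 is doubly bonded to C9, and C9 is doubly bonded to oxygen. The partner in each reaction is the same alkyne, a three-carbon molecule with a methyl group on C8, a hydrogen on C5 and a triple bond C8-C5. Two bonds form in each reaction: C4-C5 and C9-C8. No bond breaks as drawn: C4-C9 drops to a single bond, and C8-C5, triple in the alkyne, is drawn double in the product. The varied substituents sit directly on C4, an atom that gains a bond. Each product is a cyclobutenone, a four-membered carbon ring that holds one ketone carbonyl. In that ring C9 is the carbonyl carbon, C8 bears the methyl group, C5 bears the hydrogen, and C4 is saturated and keeps its two substituents.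

Every barrier below is computed at B3LYP-D3(BJ)/def2-SVP in the gas phase; both members' barriers are counted from the separated molecules; each structure is optimised at B3LYP-D3(BJ)/def2-SVP, and the harmonic frequencies are computed on it at the same level; a gap is called only where it is larger than 1.0 kcal/mol; the zero-point-corrected energy is the electronic energy plus the zero-point energy of the harmonic vibrations.

In electronic energy the calculation gives 18.7 kcal/mol for the cyanomethyl member and 16.8 kcal/mol for the bromo member, a gap of 1.9 kcal/mol with the bromo member as the lower.

The cyanomethyl member's barrier stands at 19.4 kcal/mol and the bromo member's at 17.1 kcal/mol in the zero-point-corrected energy; the gap is 2.3 kcal/mol, and the lower barrier is the bromo member's.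

With the change of the kind of energy the cyanomethyl member's barrier moves by +0.7 kcal/mol and the bromo member's by +0.3 kcal/mol; taken as the bromo member's barrier less the cyanomethyl member's, the gap is -1.9 kcal/mol in electronic energy and -2.3 kcal/mol in the zero-point-corrected energy, a move of 0.4 kcal/mol.

With 60 pairs of 53 reactions of this class counted, by size, the median move is 0.4 kcal/mol for a barrier and 0.2 kcal/mol for a gap, and eight gaps of ten move by 0.4 kcal/mol or less; among the 50 pairs with a called gap in electronic energy the order is the same in the zero-point-corrected energy for 47, the other way round for none and too close to call for 3; the count takes in this pair too.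

As for a further pair of this class, the gap in electronic energy stands for the gap in the zero-point-corrected energy, give or take 0.4 kcal/mol in eight cases of ten; against a gap's 0.2 kcal/mol, a barrier's own median move is 0.4 kcal/mol: twice as much or more; these numbers are on the change of the kind of energy alone, not on how true the harmonic treatment is.

With 0.4 kcal/mol, the move of this pair's gap lies within the allowance of 0.4 kcal/mol; the order of the two holds, with the bromo member the lower in electronic energy as in the zero-point-corrected energy.

How often such an estimate holds was counted on some computed cases of the class; for further cases it may hold less often.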